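Five atoms form the ring in which everything happens here, and it is worth naming them one by one. Three belong to `CC(=O)[C:2]#[N+:4][O-:1]`: the oxygen O1, which bears the formal negative charge, the nitrogen N4, which bears the positive one, and the carbon C2, which carries the acetyl group. Two belong to `C[C:6](C=O)=[CH2:8]`: C6, which holds a methyl group and the aldehyde group, and the methylene end C8. The product is `CC(=O)[C:2]1=[N:4][O:1][CH2:8][C@@:6]1(C)C=O`, a five-membered ring as drawn.

What do the drawn structures demand? C2-C6 forms. O1-C8 forms. The triple bond C2-N4 drops to a double bond, and the double bond C6-C8 drops to a single bond. C6 ends up with four different neighbours, among them the ring carbon C2 and the ring methylene C8.

What do the drawings leave open? How high is the barrier? Where on the path does the transition state lie? How long are the two new bonds there, and how do they stand once the top has been passed? Does the change come in one go or in separate episodes?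

None of these questions can be taken up until the terms are fixed. For energies, barriers are counted from the complex of the two partners; unless something else is named they are given in electronic energy, in the gas phase, at B3LYP-D3(BJ)/def2-SVP. For the bonds, by bond order is meant the Wiberg bond order in the IAO basis, by charge the IAO charge.

Now the path can be walked from the reactant end. The thing to look at on the way up is the pair of gaps across which the two partners must join, carbon to carbon and oxygen to carbon. The calculation finds that at 27% of the stretch of the path in which the bonds change the electronic energy at B3LYP-D3(BJ)/def2-SVP in the gas phase is 14.2 kcal/mol above the complex of the two partners, with C2-C6 at 2.33 Å (bond order 0.18), O1-C8 at 2.37 Å (0.18).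

Is that already the top? To answer this, the position of the saddle point must be known, and the transition state comes at 33% of the stretch of the path in which the bonds change. What does that position mean in terms of the bonds? Judged by how far the bond changes have come, the transition state is early.

How high is the top itself? At the saddle point the optimised structures give a barrier in electronic energy above the complex of the two partners at B3LYP-D3(BJ)/def2-SVP in the gas phase that comes to 14.6 kcal/mol. A sceptic asks at once whether one functional is to be trusted with this, and a second energy on the same geometries yields a barrier in electronic energy above the complex of the two partners at ωB97M-V/def2-TZVP//B3LYP-D3(BJ)/def2-SVP in the gas phase that comes to 16.9 kcal/mol.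

Next comes the question of episodes. As for the shape of the change, along the path the bonds change in one stage. For each of the two new bonds the midpoint of its change can be located. For the carbon-carbon bond, C2-C6 reaches half of its change at 50% of the stretch of the path in which the bonds change. For the oxygen-carbon bond, O1-C8 reaches half of its change at 54% of that stretch.

What remains is the far side of the top. There the same two distances are the thing to watch, along with the energy relative to the starting complex: at 75% of the stretch of the path in which the bonds change the electronic energy at B3LYP-D3(BJ)/def2-SVP in the gas phase is 6.7 kcal/mol below the complex of the two partners, with C2-C6 at 1.78 Å (bond order 0.77), O1-C8 at 1.89 Å (0.67).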